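The question is what barrier the calculation gives for the step `C[C:12]1=[CH:8][CH2:11][CH2:5][CH:3]=[C:7]1C=O.[CH:4]#[CH:9]>>C[c:12]1[cH:8][cH:11][cH:5][cH:3][c:7]1C=O.[CH2:4]=[CH2:9]`, and what allowance a next step of its class needs. In the six-membered ring of `C[C:12]1=[CH:8][CH2:11][CH2:5][CH:3]=[C:7]1C=O`, the reacting atoms C11 and C5 are neighbouring methylene carbons, and H11 on C11 and H5 on C5 are the hydrogens that leave. C11 is also bonded to C8, which bears one hydrogen and is doubly bonded to C12, the carbon with the methyl group. C5 is also bonded to C3, which bears one hydrogen and is doubly bonded to C7, the carbon with the formyl group. The other molecule, `[CH:4]#[CH:9]`, is acetylene, with one hydrogen each on C4 and C9. As drawn, from left to right, this step is a transfer of two hydrogens from a cyclohexadiene to an alkyne, drawn as one step. The C11-H11 and C5-H5 bonds break, H11 forms a new bond to C4, and H5 forms a new bond to C9. The triple bond C4-C9 becomes a double bond, giving the ethene `C=C`, with two hydrogens on each carbon. New in `C[c:12]1[cH:8][cH:11][cH:5][cH:3][c:7]1C=O` is the benzene ring: C11 and C5 now bear one hydrogen each, and C11-C5, C11-C8 and C5-C3 gain double-bond character. On geometries from B3LYP-D3(BJ)/def2-SVP throughout: electronic energies in the gas phase, with barriers from the separated molecules. This step's barrier reads 24.3 kcal/mol at B3LYP-D3(BJ)/def2-SVP and 28.1 kcal/mol at B3LYP-D3(BJ)/def2-TZVP, a move by +3.8 kcal/mol. Computed alike, 46 steps of its class show a median move of +3.8 kcal/mol; the middle eight tenths reach from +3.4 kcal/mol to +4.2 kcal/mol: this step lies inside that span. Take the barrier at B3LYP-D3(BJ)/def2-SVP of a next step computed alike and add the median of its class; the barrier at B3LYP-D3(BJ)/def2-TZVP should lie within 0.4 kcal/mol of that: in the class itself that held for eight of ten or more of the steps. Left as it stands, this step's 24.3 kcal/mol at B3LYP-D3(BJ)/def2-SVP lies 3.8 kcal/mol from its barrier at B3LYP-D3(BJ)/def2-TZVP; the sum comes to 28.1 kcal/mol with the median, 0.0 kcal/mol away: within the allowance. This step does not belong to the 46 steps counted. B3LYP-D3(BJ)/def2-TZVP puts this step's barrier too low: on the same geometries ωB97M-V/def2-TZVP gives 35.1 kcal/mol.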